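I have the step `FC(F)(F)[C:5](=[NH:3])[O:6][CH2:1]/[CH:7]=[CH:2]\c1cccc(Cl)c1>>FC(F)(F)[C:5]([NH:3][C@H:2](c1cccc(Cl)c1)[CH:7]=[CH2:1])=[O:6]`: what does its barrier come to in the calculation, and what do I allow for on a next step?

Begin with the bonds that have to change: N3-C2 has to form and O6-C1 has to break.

As drawn, from left to right, this step is a [3,3]-sigmatropic rearrangement of an allylic imidate to an amide (the Overman type).

Now take the reactant, `[NH:3]=[C:5]([O:6][CH2:1]/[CH:7]=[CH:2]\c1cccc(Cl)c1)C(F)(F)F`, atom by atom. C5 is the carbon of the imidate: it bears the trifluoromethyl group, a double bond to N3 and a single bond to O6. N3 carries one hydrogen. O6 links C5 to C1, a methylene carbon. C1 is joined to C7, and C7 and C2 share the carbon-carbon double bond, each with one hydrogen. C2 also bears a phenyl ring with chlorine meta to the point of attachment, and across the C7-C2 double bond that ring and C1 stand cis.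

The reacting atoms run in a row: N3, C5, O6, C1, C7, C2. The new bond joins the two ends of that row, and at the saddle point these atoms form a ring of six, a chair. Along the row, C5-O6 rises to a double bond, N3-C5 drops to a single bond, C1-C7 rises to a double bond and C7-C2 drops to a single bond.

What is new in the product, `[CH2:1]=[CH:7][C@H:2]([NH:3][C:5](=[O:6])C(F)(F)F)c1cccc(Cl)c1`, is the amide nitrogen on C2 and the vinyl group made of C7 and C1: C2 is now a stereocentre bearing N3, the aryl ring, C7 and one hydrogen, and C1 is a methylene end.

Counted from the reactant at its lowest located minimum: electronic energies, gas phase, geometries from B3LYP-D3(BJ)/def2-SVP throughout.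

33.9 kcal/mol at B3LYP-D3(BJ)/def2-SVP, 31.9 kcal/mol at B3LYP-D3(BJ)/def2-TZVP: this step's barrier moves by -2.0 kcal/mol between the two.

Of its class 211 steps are computed alike: for them that move has a median of -1.4 kcal/mol, and eight of ten lie between -2.4 kcal/mol and 0.0 kcal/mol: this step lies inside that span.

Take the barrier at B3LYP-D3(BJ)/def2-SVP of a next step computed alike and add the median of its class; the barrier at B3LYP-D3(BJ)/def2-TZVP should lie within 1.4 kcal/mol of that: of the steps counted, eight of ten or more bear that out.

If nothing is added, this step's barrier at B3LYP-D3(BJ)/def2-SVP is 2.0 kcal/mol off the one at B3LYP-D3(BJ)/def2-TZVP; once the median is added the distance is 0.6 kcal/mol (the sum: 32.5 kcal/mol): within the allowance.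

None of the 211 steps counted is this step.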